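Which bonds change in this step, and what margin do I keep on a further step of the same class?

Begin with the groups at the reacting atoms in the drawing: `COC(=O)[CH2:1][CH2:5][S@:7](C)=[O:4]>>COC(=O)[CH:1]=[CH2:5].C[S:7][OH:4]`. The step drawn here, read from left to right, is a sulfoxide syn elimination.

C1 stands next to the carbonyl carbon of the methyl ester group and carries two hydrogens, one of them H1. C5 is a methylene carbon between C1 and S7. S7 bears a methyl group and the oxygen O4, and it is drawn as a stereocentre. Two molecules stand on the product side. One is methyl acrylate, whose alkene carbons are C1 and C5. The other is methanesulfenic acid, in which S7 is bonded to its methyl group and to O4, and O4 is bonded to the former H1. H1 passes from C1 to O4: H1-O4 forms and H1-C1 breaks. C5-S7 breaks as well. C1-C5 rises to a double bond, and S7-O4 drops to a single bond.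

The energies are electronic, in the gas phase; both levels are run on one set of geometries, from B3LYP-D3(BJ)/def2-SVP; each reaction energy is taken between the separate, relaxed molecules of the two sides. For this step the calculation gives a reaction energy of 12.7 kcal/mol at B3LYP-D3(BJ)/def2-SVP and of 18.7 kcal/mol at ωB97M-V/def2-TZVP: the reaction energy shifts by +6.0 kcal/mol. Within the class, over 87 counted steps, the shift has its median at +6.2 kcal/mol; +4.6 kcal/mol to +7.3 kcal/mol holds eight of ten; this step is among those counted and lies inside that span. On a further step of the class, its reaction energy at B3LYP-D3(BJ)/def2-SVP plus 6.2 kcal/mol stands for the one at ωB97M-V/def2-TZVP, with a margin of 1.6 kcal/mol (how far that span reaches from its median); that margin is on the change of level alone. This step by the rule: 12.7 kcal/mol plus 6.2 kcal/mol comes to 18.9 kcal/mol; the calculation at ωB97M-V/def2-TZVP has 18.7 kcal/mol; the two values lie 0.2 kcal/mol apart, inside the margin.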